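On seeing `[H]/N=[C:4](\[O:7][C:6]#N)[O:5]C>>C[O:5][C:6]#N.N=[C:4]=[O:7]`, the forecaster thought of one motion across four atoms. Read the drawing as any bench chemist would. C4 carries the imine nitrogen, the methoxy oxygen O5 and the oxygen O7, and O7 holds the cyano group through C6. Across the arrow, O5-C6 forms, O7-C6 and C4-O5 break, and C4-O7 rises to a double bond.

The forecaster pictured C4, O5, C6 and O7 closing into a four-membered ring at the saddle point. It expected the cyano carbon to be attacked from the side, and it reasoned that bending that straight unit would cost energy. It thought the cyano carbon could accept partial bonding from both oxygens at once. It also expected the imine nitrogen to help push out O5 as the new bond to O7 developed. The forecaster judged that the cost of the ring would weigh heavier than that help. For the geometry, the cyano carbon should sit almost midway between the two oxygens. The old bond to O7 should be stretched from where it started, and the new bond to O5 should be somewhat longer than that stretched bond. The forecaster reasoned that making a bond should trail the loosening of the old ones. It concluded that the transition state would be central.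

Now the calculation, beginning with the height of the climb. Unless something else is named, an energy here is an electronic energy at ωB97M-V/def2-TZVP on geometries from B3LYP-D3(BJ)/def2-SVP in the gas phase, and a barrier is counted from the minimum at the reactant end of the path. In the calculation, with the saddle point and the minima on both sides kept as optimised at B3LYP-D3(BJ)/def2-SVP, the barrier in electronic energy above the minimum at the reactant end of the path in the gas phase comes to 58.3 kcal/mol at B3LYP-D3(BJ)/def2-SVP, 60.5 kcal/mol at M06-2X/def2-TZVP and 57.8 kcal/mol at ωB97M-V/def2-TZVP. On the height of the step, the blind forecast of 36.0 kcal/mol for the barrier in electronic energy above the minimum at the reactant end of the path at ωB97M-V/def2-TZVP//B3LYP-D3(BJ)/def2-SVP in the gas phase came out 21.8 kcal/mol too low.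

The geometry comes next, beginning at C6, where O7-C6 breaks. The optimised structures have O7-C6 measuring 1.30 Å at the reactant end of the path and O7-C6 measuring 1.69 Å at the transition state. The forecast of 1.65 Å for O7-C6 came out 0.04 Å too short, which counts as a hit.

The bond that forms at C6 is O5-C6. The calculation sets O5-C6 measuring 1.29 Å at the product end of the path beside O5-C6 measuring 1.49 Å at the transition state. For this new bond, the forecast of 1.95 Å for O5-C6 came out 0.46 Å too long. Side by side, O7-C6 at the transition state, 1.69 Å, is longer than O5-C6, 1.49 Å.

Then there is C4-O5, the bond that breaks at C4. Its two lengths are C4-O5 measuring 1.32 Å at the reactant end of the path and C4-O5 measuring 1.52 Å at the transition state.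

A chemist also wants to know what the bonding is doing. The bond orders are of Wiberg's kind, in the IAO basis and the charges are IAO charges, at B3LYP-D3(BJ)/def2-SVP. The optimised saddle point comes with these values for the bonds around the ring. The three bonds that form or break have an O5-C6 bond order of 0.73 at the transition state, an O7-C6 bond order of 0.51 and a C4-O5 bond order of 0.69. The bond between C4 and O7 has a C4-O7 bond order of 1.27. The calculation places -0.27 e on O7 at the reactant end of the path and -0.38 e on O7 at the transition state. On the other oxygen it places -0.31 e on O5 at the reactant end of the path and -0.17 e on O5 at the transition state.

How far has each bond come? O5-C6 has made 62% of its change in bond order, O7-C6 has made 55% of its change in bond order, and C4-O5 has made 38% of its change in bond order. By this measure, the forecaster's guess that making the new bond would trail the loosening of the old ones does not hold. On average the three forming and breaking bonds stand at 52% of their change in bond order. The calculation also gives a synchronicity of 0.87 at the transition state. The path runs in one stage. The blind forecast that the transition state would be central holds: the transition state is central.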